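In `CC(C)(C)[C:11](=[CH2:7])/[CH:4]=[CH:1]\[CH:2]=[CH:10]/[CH3:9]` a tert-butyl group stands on C11, and C11 is bonded to both the methylene end C7 and the chain carbon C4. The chain runs from C7 through C11, C4, C1, C2 and C10 to the methyl carbon C9, with double bonds drawn at C11-C7, C4-C1 and C2-C10. The hydrogen H9 sits on that methyl group at the opposite end of the triene from the tert-butyl group. Both paths start from this one triene and move this same hydrogen, and they part at the atom that receives it.

The one-seven hydrogen shift to EZ-alkenes is drawn as `CC(C)(C)[C:11](=[CH2:7])/[CH:4]=[CH:1]\[CH:2]=[CH:10]/[CH3:9]>>CC(C)(C)/[C:11]([CH3:7])=[CH:4]/[CH:1]=[CH:2]\[CH:10]=[CH2:9]`. In this path H9-C9 breaks and H9-C7 forms. C11-C7, C1-C4 and C10-C2 drop to single bonds, while C9-C10, C2-C1 and C4-C11 rise to double bonds. The one-five hydrogen shift to Z-alkene is drawn as `C=C(C(C)(C)C)/[CH:4]=[CH:1]\[CH:2]=[CH:10]/[CH3:9]>>C=C(C(C)(C)C)[CH2:4]/[CH:1]=[CH:2]\[CH:10]=[CH2:9]`. Here H9-C9 also breaks, but H9-C4 forms. C1-C4 and C10-C2 drop to single bonds, while C9-C10 and C2-C1 rise to double bonds. The methylene end C7 keeps its double bond to C11 in this product.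

The forecaster reasoned that a coiled triene could twist to bring C9 and C7 face to face across a helix with good orbital overlap. It reasoned that the cis geometry of the internal double bonds would predispose the chain toward that coil. The shift to C4 was expected to pass through a compact transition state that would force the diene flat and give less delocalization. The forecaster thought that the tert-butyl group next to C4 would add slightly to the barrier of that shift. The forecaster expected that the one-seven shift would have the lower barrier by a clear gap.

The setting, unless another is named: electronic energy, ωB97M-V/def2-TZVP//B3LYP-D3(BJ)/def2-SVP, the gas phase, with a barrier measured from the reactant at its lowest located minimum. For the order of the two barriers, the blind forecast that the one-seven hydrogen shift to EZ-alkenes path would have the lower barrier holds: the barrier in electronic energy above the reactant at its lowest located minimum at ωB97M-V/def2-TZVP//B3LYP-D3(BJ)/def2-SVP in the gas phase on the one-five hydrogen shift to Z-alkene path, 40.7 kcal/mol, is higher than that on the one-seven hydrogen shift to EZ-alkenes path, 27.7 kcal/mol. The blind forecast of 9.0 kcal/mol for the gap by which the one-seven hydrogen shift to EZ-alkenes path would lie below the other, both barriers taken in electronic energy above the reactant at its lowest located minimum at ωB97M-V/def2-TZVP//B3LYP-D3(BJ)/def2-SVP in the gas phase, came out 4.0 kcal/mol too small.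

Where does H9 stand at each transition state? By bond order is meant the Wiberg bond order in the IAO basis, at B3LYP-D3(BJ)/def2-SVP. The one-seven hydrogen shift has lengths of 1.36 Å for H9-C7 and 1.39 Å for H9-C9 at the transition state of the one-seven hydrogen shift to EZ-alkenes path. In terms of progress, H9-C7 stands at 50% of its change in bond order, and H9-C9 stands at 53% of its change in bond order. At the transition state of the one-seven hydrogen shift to EZ-alkenes path, H9-C9 and H9-C7 are about equally far along.

The one-five hydrogen shift has lengths of 1.46 Å for H9-C4 and 1.43 Å for H9-C9 at the transition state of the one-five hydrogen shift to Z-alkene path. Its progress reads the same way in form: H9-C4 stands at 47% of its change in bond order, and H9-C9 stands at 52% of its change in bond order. At the transition state of the one-five hydrogen shift to Z-alkene path, H9-C9 and H9-C4 are about equally far along. As for the position of the saddle point along each path, the transition state is central in both paths.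

Both barriers now stand in the text, each counted from the same reactant. The one-seven hydrogen shift to EZ-alkenes path is favoured over the one-five hydrogen shift to Z-alkene path, of the paths computed. In numbers, the barrier in electronic energy above the reactant at its lowest located minimum at ωB97M-V/def2-TZVP//B3LYP-D3(BJ)/def2-SVP in the gas phase of the one-seven hydrogen shift to EZ-alkenes path lies 13.0 kcal/mol below that of the one-five hydrogen shift to Z-alkene path.

What, then, can be set side by side at the two transition states? The one bond that both paths break is the place to begin. For its length, H9-C9 at the transition state of the one-seven hydrogen shift to EZ-alkenes path, 1.39 Å, is shorter than that bond at the transition state of the one-five hydrogen shift to Z-alkene path, 1.43 Å. For its progress, the share of its change in bond order that H9-C9 has made at the transition state of the one-five hydrogen shift to Z-alkene path, 52%, and that at the transition state of the one-seven hydrogen shift to EZ-alkenes path, 53%, are about the same.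

The two paths also end in different products, with the hydrogen on C7 in one and on C4 in the other. For these end points, the reaction energy in electronic energy between the reactant and the product, each at its lowest located minimum at ωB97M-V/def2-TZVP//B3LYP-D3(BJ)/def2-SVP in the gas phase on the one-seven hydrogen shift to EZ-alkenes path, -1.7 kcal/mol, is lower than that on the one-five hydrogen shift to Z-alkene path, 3.2 kcal/mol. A second pair of barriers completes the comparison: the barrier in electronic energy above the reactant at its lowest located minimum at B3LYP-D3(BJ)/def2-SVP in the gas phase on the one-seven hydrogen shift to EZ-alkenes path, 20.6 kcal/mol, is lower than that on the one-five hydrogen shift to Z-alkene path, 38.0 kcal/mol.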